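`Clc1ccccc1[C:1]1=[CH:4][CH2:7]O[CH2:6]1>>Clc1ccccc1-[c:1]1[cH:4][cH:7]o[cH:6]1.[H][H]`

`C[Si](C)(C)O[C:1]1=[CH:4][CH2:7]O[CH2:6]1>>C[Si](C)(C)O[c:1]1[cH:4][cH:7]o[cH:6]1.[H][H]`

Each of the two reactions drawn here, read from left to right, is a loss of dihydrogen from a five-membered ring (a 1,4-elimination across the ring).

The ring is common to the 2-chlorophenyl member and the trimethylsiloxy member: each starting molecule is a dihydrofuran of five ring atoms, C1, C4, C7, the ring oxygen and C6. A double bond joins C1 and C4, and the ring oxygen is bonded to the two saturated carbons, C6 and C7. In both reactions H7-C7 breaks, C6-H6 breaks and H7-H6 forms. Each of the two carbons bonded to the ring oxygen thus gives up one hydrogen. As drawn, C4-C1 drops to a single bond, while C7-C4 and C1-C6 each rise to a double bond. The one change between the members is the group on C1. In the 2-chlorophenyl member, C1 is bonded to a carbon of a benzene ring, with chlorine on the neighbouring ring carbon. In the trimethylsiloxy member, C1 is bonded to an oxygen that carries a silicon with three methyl groups. C1 bears no departing hydrogen; it is bonded to C6, and C4 links it to C7. The products are dihydrogen and a furan that keeps the group on C1.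

The numbers compared are electronic energies at B3LYP-D3(BJ)/def2-SVP; two barriers that lie 1.0 kcal/mol or less apart count as too close to call; the two barriers have one kind of zero: the reactant at its lowest located minimum; both media are asked on one set of geometries, optimised in the gas phase. For the 2-chlorophenyl member the barrier in the gas phase is 50.4 kcal/mol, for the trimethylsiloxy member it is 52.8 kcal/mol; between the two lies a gap of 2.4 kcal/mol, the 2-chlorophenyl member being the lower. The barriers in a conductor-like polarizable continuum model of toluene are 50.6 kcal/mol for the 2-chlorophenyl member and 52.8 kcal/mol for the trimethylsiloxy member; between the two lies a gap of 2.2 kcal/mol, the 2-chlorophenyl member being the lower. The barriers move by +0.2 kcal/mol for the 2-chlorophenyl member and by 0.0 kcal/mol for the trimethylsiloxy member between the gas phase and the conductor-like model of toluene: the gap (the trimethylsiloxy member's barrier less the 2-chlorophenyl member's) goes from +2.4 kcal/mol to +2.2 kcal/mol and so moves by 0.2 kcal/mol. Across 213 counted pairs of 178 reactions in this class, by size, the median move is 0.4 kcal/mol for a barrier and 0.1 kcal/mol for a gap, and eight gaps of ten move by 0.1 kcal/mol or less; where the gap is called in the gas phase, in 60 pairs, the order holds in the conductor-like model of toluene in 53, turns in none and is too close to call in 7; this pair is one of those counted. When a further pair of the class is taken up, the gap in the conductor-like model of toluene is estimated as the gap in the gas phase, plus or minus 0.1 kcal/mol in eight cases of ten; against a gap's 0.1 kcal/mol, a barrier's own median move is 0.4 kcal/mol: twice as much or more; how true the continuum model is lies outside these numbers. With 0.2 kcal/mol, the move of this pair's gap lies beyond the 0.1 kcal/mol that eight of ten keep; and the order stands: the lower barrier is the 2-chlorophenyl member's in the gas phase and in the conductor-like model of toluene.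

How often such an estimate holds was counted on some computed cases of the class; for further cases it may hold less often.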